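`CO[B:8](OC)[C@@H:4]1[CH:6]=[CH:3][C:7](c2cccnc2)=[CH:5]1`

Question: which bonds change between the labelled atoms of this step, and what barrier belongs to it?

The reactant has a ring of five carbons: C4, C6, C3, C7 and C5. C4 is its one saturated carbon and bears a hydrogen and the boron atom B8, which carries two methoxy groups. C6 and C5 stand next to C4, and each bears one hydrogen. C3 stands next to C6 and also bears one hydrogen. C7, between C3 and C5, bears a pyridine ring, attached through a carbon that is separated from the ring nitrogen by one other carbon. As drawn, the double bonds of the five-membered ring lie at C6-C3 and C7-C5.

The reaction as drawn is `CO[B:8](OC)[C@@H:4]1[CH:6]=[CH:3][C:7](c2cccnc2)=[CH:5]1>>CO[B:8](OC)[C@H:6]1[CH:4]=[CH:5][C:7](c2cccnc2)=[CH:3]1`. The step drawn here, read from left to right, is a [1,5]-sigmatropic shift of a boryl group around a cyclopentadiene ring. The two sides of this step are mirror images of one molecule, which a drawing without stereo marks does not show: the step is degenerate.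

B8-C6 forms and B8-C4 breaks. C6-C3 drops to a single bond, and C7-C5 drops to a single bond. C4-C5 rises to a double bond, and C3-C7 rises to a double bond. In the product, C6 is the saturated ring carbon and bears B8 and one hydrogen, while C4 bears one hydrogen and now belongs to the new double bond to C5.

Counted from the reactant at its lowest located minimum: electronic energies, gas phase, geometries from B3LYP-D3(BJ)/def2-SVP throughout. From B3LYP/def2-SVP to B3LYP-D3(BJ)/def2-SVP this step's barrier goes from 15.4 kcal/mol to 16.0 kcal/mol: by +0.6 kcal/mol. In its class 92 steps are computed alike, median move +0.1 kcal/mol; eight of ten moves range from -0.9 kcal/mol to +0.8 kcal/mol: this step lies inside that span. The class's median move, +0.1 kcal/mol, is slight, and the allowance is what counts; the B3LYP-D3(BJ)/def2-SVP barrier of a next step computed alike is estimated from its B3LYP/def2-SVP barrier by adding the class's median, and 1.0 kcal/mol is the allowance: in the class itself that held for eight of ten or more of the steps. By themselves this step's two barriers differ by 0.6 kcal/mol; the class's median added gives a sum of 15.5 kcal/mol, 0.5 kcal/mol away: within the allowance. The 92 steps counted include this step.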